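Two ethyl groups and a nitrogen carrying a sulfonyl group sit on the sulfur of the reactant in this reaction: `CC[S:3]([CH2:1][CH3:6])=[N:2]S(=O)(=O)c1cccnc1>>[CH2:6]=[CH2:1].CC[S:3][NH:2]S(=O)(=O)c1cccnc1`. The step drawn here, read from left to right, is a syn elimination of a sulfilimine over five centres, the nitrogen taking the beta hydrogen, giving an alkene and a sulfenamide.

What do you find at the reacting atoms? The sulfur S3 is drawn with a double bond to the nitrogen N2, and it carries the two ethyl groups. Label one of them: C1 is its methylene carbon, bonded to S3, and C6 is its methyl carbon, with H6 among its three hydrogens. What does N2 carry besides S3? It carries a sulfonyl group, whose sulfur has two doubly bonded oxygens and a pyridine ring. That ring is joined through a carbon, with one ring carbon between that carbon and the ring nitrogen.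

Which bonds change? H6-N2 forms, H6-C6 breaks, and C1-S3 breaks. Where does H6 start, seen from S3? It sits on C6, two bonds from S3 along the ethyl group, and N2 is the atom that receives it. What is new in the products? In ethene, C6-C1 rises to a double bond, and each of these carbons bears two hydrogens. In the sulfenamide, N2 bears the former H6 beside the sulfonyl group, the sulfur-nitrogen bond is drawn single, and S3 now bears one ethyl group and N2.

Both barriers start from the reactant at its lowest located minimum; B3LYP-D3(BJ)/def2-SVP, gas phase, is the level of geometries, harmonic frequencies and energies alike; in this class one molecule passes through the saddle point. Vibrations keep half a quantum each even at absolute zero: the zero-point energy; its change on the way to the saddle point goes into the barrier. This step's barrier goes from 23.7 kcal/mol in electronic energy to 20.0 kcal/mol with zero-point energy: by -3.7 kcal/mol. 95 of this class's steps give a median correction of -3.7 kcal/mol; their middle four fifths span -3.9 kcal/mol to -3.5 kcal/mol; the step told here lies inside that range. To estimate a further step of this class, take 3.7 kcal/mol off its electronic barrier and expect to be within 0.2 kcal/mol, as for at least four in five counted steps. Here: 23.7 kcal/mol less 3.7 kcal/mol leaves 20.0 kcal/mol, against 20.0 kcal/mol computed: 0.0 kcal/mol apart, inside the margin. This step's electronic barrier is better taken from ωB97M-V/def2-TZVP, which on the same geometries gives 35.4 kcal/mol.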